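The reaction as drawn is `C/[CH:8]=[CH:3]\[C@@H:5](N)[OH:9]>>C[C@@H:8]([OH:9])/[CH:3]=[CH:5]/N`. On the left, C5 carries a hydrogen, an amino group and the hydroxyl oxygen O9, and it is bonded to C3. C3 is one carbon of a double bond, and the other carbon of that double bond, C8, carries a methyl group. On the right, O9 sits on C8 beside the methyl group, the double bond joins C3 and C5, and the amino group is still on C5. Both molecules are open chains, with no ring as drawn. The methyl group stays on C8 on both sides of the arrow, and the oxygen keeps its hydrogen. What has moved is the hydroxyl group, from one end of the three-carbon unit to the other.

The drawn structures name the changes. C8-O9 forms and C5-O9 breaks. C3-C8 drops to a single bond and C5-C3 rises to a double bond. The oxygen has to leave C5 and arrive at C8, two carbons that share no bond and are linked only through C3. At the transition state the reacting atoms O9, C5, C3 and C8 form a ring of four atoms.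

That leaves several questions open. Where along the path does the transition state lie? How high is it? Does an intermediate divide the path? And do the two carbon-oxygen bonds change together, or one after the other?

Two conventions come in here. Unless something else is named, an energy here is an electronic energy at B3LYP-D3(BJ)/def2-SVP in the gas phase, and a barrier is counted from the minimum at the reactant end of the path. The bond orders are of Wiberg's kind, in the IAO basis.

For the position of the transition state, the atom to watch is O9, with one distance to C5 and one to C8. At 50% of the stretch of the path in which the bonds change the electronic energy at B3LYP-D3(BJ)/def2-SVP in the gas phase is 56.3 kcal/mol above the minimum at the reactant end of the path, with C8-O9 at 2.26 Å (bond order 0.26), C5-O9 at 2.20 Å (0.35). As for the saddle point, the transition state lies at 55% of the stretch of the path in which the bonds change, and judged by how far the bond changes have come, the transition state is central.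

How high does that saddle point stand? The climb to it comes out as a 56.9 kcal/mol barrier in electronic energy above the minimum at the reactant end of the path at B3LYP-D3(BJ)/def2-SVP in the gas phase. Right beside it stands a 56.8 kcal/mol barrier in electronic energy above the minimum at the reactant end of the path at ωB97M-V/def2-TZVP//B3LYP-D3(BJ)/def2-SVP in the gas phase.

Does an intermediate divide the path? The path has a single stage.

Do the two carbon-oxygen bonds then change together, or one after the other? Along the path C5-O9 changes before C8-O9. For each bond on its own, C5-O9 reaches half of its change at 40% of the stretch of the path in which the bonds change, and C8-O9 reaches half of its change at 66% of that stretch.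

Past the saddle point, the two distances at O9 are again the thing to look at, now with the oxygen on its way to C8. At 75% of the stretch of the path in which the bonds change the electronic energy at B3LYP-D3(BJ)/def2-SVP in the gas phase is 45.1 kcal/mol above the minimum at the reactant end of the path, with C8-O9 at 1.93 Å (bond order 0.63), C5-O9 at 2.36 Å (0.11). At 75% of that stretch the path is not yet at its end: the energy there lies 47.4 kcal/mol above the minimum at the product end of the path. The step as a whole has a reaction energy in electronic energy between the minima at the two ends of the path at B3LYP-D3(BJ)/def2-SVP in the gas phase that comes to -2.3 kcal/mol.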